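At the reactant end of the path every bond stands as drawn in the starting material, `Brc1ccc([C:2]([CH:5]=[CH2:6])=[N+:1]=[N-:7])cc1`. C2 is the busy carbon: it carries the bromophenyl ring, the diazo unit through N1, and the vinyl group through C5. N1 bears the formal plus charge and N7, at the outer end of the diazo unit, the formal minus. C6 is the methylene end of the vinyl group. The chain N7, N1, C2, C5, C6 holds five atoms, so its two ends can join. The step leads to `Brc1ccc([C:2]2=[CH:5][CH2:6][N:7]=[N:1]2)cc1`. As drawn, from left to right, this step is a 1,5-electrocyclisation of a vinyldiazo compound to a 3H-pyrazole.

The product holds a five-membered ring. Its members are C2, C5, C6, N7 and N1. One bond is drawn as new: C6-N7 forms and closes the ring. C6-C5 and C2-N1 drop to single bonds, and C5-C2 rises to a double bond. N1-N7 is drawn double on both sides of the arrow, and the formal charges on N1 and N7 are gone from the product. No hydrogen moves: C5 carries one at both ends of the step and C6 carries two. The bromophenyl ring stays on C2 throughout.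

For someone planning to make this ring, the useful things to learn from the path are the height of the barrier, the place of its top, and the energy of the product against the starting material. Throughout, energies are given in electronic energy at B3LYP-D3(BJ)/def2-SVP in the gas phase, unless something else is named, and a barrier is counted from the minimum at the reactant end of the path. Here, by bond order is meant the Wiberg bond order in the IAO basis.

The two atoms to watch are C6 and N7: at 3% of the stretch of the path in which the bonds change the electronic energy at B3LYP-D3(BJ)/def2-SVP in the gas phase is 13.3 kcal/mol above the minimum at the reactant end of the path, with C6-N7 at 2.58 Å (bond order 0.13).

Where does the transition state lie? The transition state lies at 41% of the stretch of the path in which the bonds change. How far have the bond changes come at that point? Judged by how far the bond changes have come, the transition state is early. The path has a single stage.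

How high is the barrier to closing the ring? The calculation gives a barrier in electronic energy above the minimum at the reactant end of the path at B3LYP-D3(BJ)/def2-SVP in the gas phase that comes to 23.7 kcal/mol. Beside it stands a barrier in electronic energy above the minimum at the reactant end of the path at ωB97M-V/def2-TZVP//B3LYP-D3(BJ)/def2-SVP in the gas phase that comes to 24.6 kcal/mol.

Beyond the transition state, the bond to look at again is C6-N7: at 75% of the stretch of the path in which the bonds change the electronic energy at B3LYP-D3(BJ)/def2-SVP in the gas phase is 10.7 kcal/mol above the minimum at the reactant end of the path, with C6-N7 at 1.85 Å (bond order 0.82). The point at 75% of that stretch is not the path's end: its energy stands 19.5 kcal/mol above the minimum at the product end of the path. The step closes with a -8.8 kcal/mol reaction energy in electronic energy between the minima at the two ends of the path at B3LYP-D3(BJ)/def2-SVP in the gas phase.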